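`C#[C:7][C@H:2](O)[CH2:6][C:9](C)=O`

Question: what does exchanging the methyl group on C2 for a hydroxy group do to the barrier of this four-centre fragmentation, and what differs at the two transition states?

Begin with the drawn structures. The hydroxy member is `C#[C:7][C@H:2](O)[CH2:6][C:9](C)=O`, the methyl member `C#[C:7][C@H:2](C)[CH2:6][C:9](C)=O`. In both, C2 carries the ethynyl group through C7, a hydrogen, the methylene carbon C6 and the varied group. C6 is bonded to the acetyl carbon C9. The whole step of the hydroxy member reads `C#[C:7][C@H:2](O)[CH2:6][C:9](C)=O>>O[CH:2]=[CH2:6].C#[C:7][C:9](C)=O`. C9-C7 forms, C2-C7 breaks and C6-C9 breaks, while C2-C6 rises to a double bond. The products are an alkene, `[CH2:6]=[CH:2]O` or `[CH2:6]=[CH:2]C`, and the alkynyl ketone `C#CC(C)=O`, which both members share. The reacting atoms form a ring of four atoms at the transition state. The varied group sits directly on C2, an atom that gives up one bond.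

The forecaster reasoned that C2 would be the electron-poor centre at the saddle point, with C7 going over to C9 as a nucleophilic fragment. It reasoned that an oxygen lone pair on C2 should help such a centre where a methyl group could offer only weak support. The forecaster expected the hydroxy member to have the lower barrier. The margin was expected to be clear but limited, since the forecaster thought the four-centre arrangement would restrict the charge on C2.

For the energies, what follows is electronic energy at B3LYP-D3/TZVP in the gas phase wherever nothing else is named, with each barrier counted from the reactant as the data set optimised it on its own. The energies are the RGD1 data set's own, at B3LYP-D3/TZVP; the set assigned each saddle point to its reaction with a trained classifier and reports no path followed from any of them at a DFT level; bond orders and charges are ours, at B3LYP-D3(BJ)/def2-SVP on the data set's geometries. On the ranking of the two members, the blind forecast that the hydroxy member would have the lower barrier holds: the barrier in electronic energy at B3LYP-D3/TZVP in the gas phase (above the reactant as the data set optimised it on its own) for the methyl member, 83.6 kcal/mol, is higher than that for the hydroxy member, 76.5 kcal/mol. In the calculation the barrier in electronic energy at B3LYP-D3/TZVP in the gas phase (above the reactant as the data set optimised it on its own) of the hydroxy member lies 7.1 kcal/mol below that of the methyl member. As to the size of the gap: the blind forecast of 5.0 kcal/mol for the gap by which the hydroxy member would lie below the other, both barriers taken in electronic energy at B3LYP-D3/TZVP in the gas phase (above the reactant as the data set optimised it on its own), came out 2.1 kcal/mol too small.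

Now the two transition states, for which bond orders are Wiberg bond orders in the IAO basis, at B3LYP-D3(BJ)/def2-SVP on the data set's geometries. The group stands on C2. The bond to ask about next is C2-C7, where the share of its change in bond order that C2-C7 has made at the transition state of the methyl member, 67%, is smaller than that at the transition state of the hydroxy member, 73%. The other breaking bond is C6-C9, one atom away from the varied group, and here the share of its change in bond order that C6-C9 has made at the transition state of the methyl member, 32%, is larger than that at the transition state of the hydroxy member, 22%. Within each member the two breaking bonds can be set side by side: at the transition state of the hydroxy member, C2-C7 is further along than C6-C9, and at the transition state of the methyl member, C6-C9 is less advanced than C2-C7. For the forming bond and the overall position, the two members are about the same in the mean share of their change in bond order that the three forming and breaking bonds have made and the share of its change in bond order that C9-C7 has made, all at the transition state. By the computed bond orders the transition state is central in both members. On how evenly the bonds change, the synchronicity at the transition state of the hydroxy member, 0.70, is smaller than that at the transition state of the methyl member, 0.79. For the product side the computed result is that the reaction energy in electronic energy at B3LYP-D3/TZVP in the gas phase (between the molecules of the two sides, each as the data set optimised it on its own) for the hydroxy member, 24.1 kcal/mol, is lower than that for the methyl member, 26.0 kcal/mol.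

Which share of bond change goes along with the barrier in this pair?

In this pair the lower barrier in electronic energy at B3LYP-D3/TZVP in the gas phase goes with the smaller share of its change in bond order that C6-C9 has made at the transition state.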